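Groups at the reacting atoms, as drawn in `CC(C)O/[CH:7]=[CH:1]\[O:4][CH2:6][CH:9]=[CH2:8]>>CC(C)O[C@@H:7]([CH2:8][CH:9]=[CH2:6])[CH:1]=[O:4]`: C7 bears one hydrogen and an isopropoxy group, and its double-bond partner C1 bears one hydrogen and O4. As drawn, from left to right, this step is a Claisen-type [3,3]-sigmatropic rearrangement of an allyl vinyl or allyl aryl ether, sulfide or amine. Both sides are open chains: neither molecule as drawn holds a ring, and no atom carries a formal charge. In the reactant the two oxygens stand cis across the C7-C1 double bond. O4 joins the vinyl carbon C1 to the allyl part, in which the methylene C6 is bonded to O4, the methine C9 comes next, and the terminal methylene C8 ends the chain. So the reacting atoms run C7, C1, O4, C6, C9, C8: six in a row, a double bond at each end and O4-C6 in the middle. The isopropoxy group stands outside this run, on C7 on both sides of the arrow, and its own bonds stay as they are. C1, C6, C9 and C8 bear only hydrogen beyond the atoms of the run. C7-C8 forms, a new carbon-carbon bond between the two ends of the run. O4-C6 breaks, and the allyl part leaves oxygen for carbon. C1-O4 rises to a double bond and C6-C9 rises to a double bond, while C7-C1 drops to a single bond and C9-C8 drops to a single bond. At the saddle point these six atoms form a ring, a chair. The product is an aldehyde whose alpha carbon C7, a stereocentre as drawn, now bears hydrogen, the isopropoxy group and the allyl chain through C8, with C6 as the new terminal methylene. Electronic energies in the gas phase, barriers from the reactant at its lowest located minimum; both levels on geometries from B3LYP-D3(BJ)/def2-SVP. This step's barrier reads 22.5 kcal/mol at B3LYP-D3(BJ)/def2-SVP and 21.5 kcal/mol at B3LYP-D3(BJ)/def2-TZVP, a move by -1.0 kcal/mol. In its class, 2,091 steps computed alike, the same change comes to -1.3 kcal/mol in the median and to between -2.2 kcal/mol and -0.1 kcal/mol in eight of ten: this step lies inside that span. What to allow for on a next step of this class computed alike: 1.2 kcal/mol around the barrier at B3LYP-D3(BJ)/def2-SVP with the class's median added, as in eight of ten or more of these steps. For this step the sum is 21.2 kcal/mol and the barrier at B3LYP-D3(BJ)/def2-TZVP 21.5 kcal/mol: 0.3 kcal/mol apart, within the allowance. With the geometries unchanged, a better level, ωB97M-V/def2-TZVP, gives this step a barrier of 29.6 kcal/mol.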